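`[Rh+2:4]<-1<-2<-3<-4(<-[n:1]5c(C)nc(NCc6ccc(Cl)cc6)cc5-c5nccc[cH:3]5)([O:6]C(C)=[O:2])<-[c]5(C)[c]4(C)[c-]1([c]3([c]25C)C)C`

Look first at what stays the same on both sides of the step. The ring of methyl-bearing carbons stays on rhodium Rh4, N1 of the pyrimidine stays on it too, and the chlorobenzyl amine arm on that pyrimidine sits away from the metal. Here is the step: `[Rh+2:4]<-1<-2<-3<-4(<-[n:1]5c(C)nc(NCc6ccc(Cl)cc6)cc5-c5nccc[cH:3]5)([O:6]C(C)=[O:2])<-[c]5(C)[c]4(C)[c-]1([c]3([c]25C)C)C>>[Rh+2:4]<-1<-2<-3<-4<-5([c:3]6c(-c7[n:1]5c(C)nc(NCc5ccc(Cl)cc5)c7)nccc6)(<-[O:6]=C(C)[OH:2])<-[c]5([c-]4(C)[c]1([c]3(C)[c]52C)C)C`

The step is a carbon-hydrogen cleavage at rhodium in which a bound carboxylate takes the hydrogen. As drawn, Rh4-C3 and H3-O2 form, and C3-H3 breaks. OrbMol v2 (a neural network potential) supplied both energies and geometries. What sits on the metal? In the starting complex Rh4 holds pentamethylcyclopentadienyl and acetate, and N1 is bound as well. Where is the carbon that loses its hydrogen? It lies on the pyridine ring, beside the carbon that carries the pyrimidine. At the start C3 is within reach of Rh4, a contact that is not drawn. Which form do you start from? The start is the form with one carboxylate arm free, and the cost of getting there from the chelate is left out. The whole holds a single positive charge, and no counterion was included.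

The forecaster saw the kind of step, the drawing and a short note on the start, and no number. It read the metal as electron-rich but cationic, with O2 poised to take H3 while a new metallacycle closed, a favourable geometry for a concerted, base-assisted cleavage. It reasoned that C3 already touching Rh4 had paid part of the approach cost, yet that this weakly stabilised, pre-organised minimum also lowered the reference energy, which pointed to a moderate barrier rather than a tiny one. It took the hydrogen on C3, on an electron-poor pyridine ring, to be fairly acidic, helping the proton transfer and giving a strong metal-aryl bond, and it judged that the methyl beside N1 crowded the ring on the metal in start, saddle and product alike. For the product it weighed a metal-aryl bond and acetic acid held through its carbonyl oxygen against the metal-acetate bond, and called the exchange close to balanced and slightly downhill. At the saddle it pictured Rh4-C3 as almost formed and C3-H3 as clearly stretched, with the proton about midway to O2.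

Now turn to the calculation. OrbMol v2 approximates ωB97M-V/def2-TZVPD; a small network trained at that level on like steps corrected its electronic energies. The electronic energies hold no zero-point energy, and a hydrogen moves in this step. Numbers mean gas-phase electronic energy, measured from the first minimum. The profile holds a climb of 5.9 kcal/mol to the saddle point. The path began from one starting conformer. On the barrier the forecaster gave 13.0 kcal/mol, which is 7.1 kcal/mol too high. And the end of the path? The second minimum sits 9.6 kcal/mol below the first. On the end minus the start the forecaster offered -3.0 kcal/mol, which is 6.6 kcal/mol too high. The profile also holds 15.5 kcal/mol for the reverse step.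

How far has the metal come towards C3? In the reactant form Rh4-C3 is 2.64 Å, at the transition state 2.23 Å, in the product form 2.04 Å. The forecast of 2.21 Å for Rh4-C3 at the saddle was 0.02 Å too short. And the hydrogen in flight? C3-H3 is 1.10 Å in the reactant form and 1.32 Å at the saddle. On C3-H3 in the transition structure the forecaster gave 1.36 Å, which is 0.04 Å too long. Where does it land? H3-O2 is 1.33 Å at the saddle point and 0.98 Å in the product form. At the transition state the angle C3-H3-O2 comes to 165°. What do the atoms held on the metal do meanwhile? Rh4-N1 is 2.13 Å in the reactant form, 2.12 Å at the saddle point and 2.11 Å in the product form. At the transition state Rh4-O6 comes to 2.10 Å; it is 2.04 Å in the reactant form and 2.17 Å in the product form. The angle N1-Rh4-C3 is 77° in the transition state and 79° in the product form. The angle O6-Rh4-C3 measures 101° in the transition structure.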